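How do I read this step from its structures, and how much does the kind of calculation matter for its barrier?

Look at what is drawn, `Br[C:1]#[N+:7][O-:8].C[C@H](Br)[CH:9]=[O:6]>>C[C@H](Br)[C@@H:9]1[O:8][N:7]=[C:1](Br)[O:6]1`, and at the groups on and next to the reacting atoms. As drawn, from left to right, this step is a 1,3-dipolar cycloaddition of a nitrile oxide to a carbonyl group.

The nitrile oxide `[O-:8][N+:7]#[C:1]Br` has a bromine on C1, and C1 is joined by a triple bond to N7. N7 carries a formal plus charge and bears O8, which carries a formal minus charge. C1, N7 and O8 make a chain of three atoms, with the bromine at its carbon end.

The aldehyde `C[C@H](Br)[CH:9]=[O:6]` has its carbonyl carbon, C9, double-bonded to O6 and bearing a hydrogen. Next to C9 stands a stereocentre that carries a methyl group, a second bromine and a hydrogen. This bromine stands one carbon away from C9, whereas the other stands directly on C1. No bond at the stereocentre changes in this step.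

Two bonds form, one at each end of the chain. C1-O6 forms, joining the carbonyl oxygen to the bromine-bearing carbon of the chain. O8-C9 forms, joining the oxygen end of the chain to the aldehyde carbon. The triple bond C1-N7 drops to a double bond, and O6-C9 drops to a single bond. At the saddle point the reacting atoms C1, N7, O8, C9 and O6 form a ring of five atoms.

New in the product is a ring with five members, made of C9, O8, N7, C1 and O6, and the formal charges on N7 and O8 are gone. C1 keeps its bromine and now bears O6. C9 now bears two ring oxygens, its hydrogen and the bromine-bearing side chain, and it is a stereocentre as drawn.

Geometries from B3LYP-D3(BJ)/def2-SVP; on them electronic energies in the gas phase, barriers from the separated molecules. From B3LYP/def2-SVP to B3LYP-D3(BJ)/def2-SVP this step's barrier goes from 14.0 kcal/mol to 8.8 kcal/mol: by -5.2 kcal/mol. The 47 steps of its class computed alike show -5.5 kcal/mol in the median for that change, eight of ten between -6.6 kcal/mol and -4.8 kcal/mol: this step lies inside that span. For a next step of this class computed alike: add the class's median to the barrier at B3LYP/def2-SVP and allow for 1.1 kcal/mol: in eight of ten or more of these steps the sum lay that near the barrier at B3LYP-D3(BJ)/def2-SVP. For this step the sum is 8.5 kcal/mol and the barrier at B3LYP-D3(BJ)/def2-SVP 8.8 kcal/mol: 0.3 kcal/mol apart, within the allowance; with nothing added the two barriers lie 5.2 kcal/mol apart; this step is itself among the 47 steps counted.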